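A: Take the step as drawn: `CCC(N[C@H]1CCCc2c1c[n:7]cc2-c1c(cc(cc1)Cl)F)=O.c1cc(ccc1F)[CH2:5][Br:6]>>C1CC[C@H](NC(CC)=O)c2c[n+:7]([CH2:5]c3ccc(F)cc3)cc(c12)-c1ccc(Cl)cc1F.[Br-:6]`. The forecaster's first thought was that the lone pair on N7 would attack C5 from the back side and expel bromide in one displacement.
B: Name the step.
A: In kind, the step is a displacement of halide from an alkyl halide by a pyridine-type nitrogen.
B: Which bonds change?
A: N7-C5 forms and C5-Br6 breaks.
B: What did the forecaster make of the height of the climb?
A: The forecaster reasoned that two neutral molecules would give a cation and an anion, so charge would have to separate. It argued that only the molecules themselves would stabilise that charge. The forecaster thought that the large substrate would help a little with this. It reasoned that the benzylic ring would tolerate a somewhat cationic C5, and that bromide would be a good leaving group. The forecaster judged that the para fluorine should have only a small effect. It also judged that little near N7 would hinder the attack. The forecaster argued that joining two molecules should add a free-energy penalty to the electronic barrier.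
B: How did it picture the saddle point?
A: The forecaster pictured a fairly late transition state with C5-Br6 clearly stretched. It expected N7-C5 to be fairly advanced and that the loose benzylic centre would keep it somewhat long.
B: Now the calculation. What are its terms?
A: Barriers start from the separated molecules, as gas-phase free energy (1 atm, 298 K, Grimme's treatment of low modes), except where stated. The origin of the energies and structures is OrbMol v2, a neural network potential.
B: How high is the climb?
A: The computation yields a 35.9 kcal/mol barrier. The blind forecast of 28.0 kcal/mol for the barrier lay 7.9 kcal/mol too low. The path was traced from a single initial conformer.
B: What does the saddle point look like?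
A: Its optimised structure has N7-C5-Br6 at 164° at the saddle. The charges and the Wiberg bond orders stem from GFN2-xTB.
B: What do the two bonds show there?
A: The computed saddle point carries N7-C5 with a bond order of 0.37 in the transition state and C5-Br6 with a bond order of 0.44.
B: And the lengths, beginning with the new bond?
A: The computed structures have an N7-C5 distance of 1.47 Å at the path's end and N7-C5 at 1.93 Å in the transition structure. The forecast of 2.05 Å for N7-C5 turned out 0.12 Å too long.
B: The bond to bromine?
A: On that side the structures give a C5-Br6 distance of 1.96 Å at the start of the path and C5-Br6 at 2.59 Å at the saddle point. The forecast of 2.48 Å for C5-Br6 came out 0.11 Å too short. The potential was fitted to ωB97M-V in def2-TZVPD.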